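`C[C:2]#[N+:1][C-:9](c1cc(F)cc(F)c1)[CH:3]=[C:8](C)[CH3:5]>>C/[CH:2]=[N:1]/[C:9](c1cc(F)cc(F)c1)=[CH:3]\[C:8](C)=[CH2:5]`

`C[C:2]#[N+:1][C-:9](c1ccco1)[CH:3]=[C:8](C)[CH3:5]>>C/[CH:2]=[N:1]/[C:9](c1ccco1)=[CH:3]\[C:8](C)=[CH2:5]`

One class holds both reactions shown: taken from left to right as drawn, either one is a [1,6] shift of hydrogen from a methyl group, cis to the dipole on the far carbon of the vinyl group, to the nitrile carbon of a C-vinyl nitrile ylide, giving a 2-azatriene.

Same in both the 3,5-difluorophenyl member and the 2-furyl member: the named atoms C2, N1, C9, C3, C8, C5 and H5, and every bond change among them, which I write down once for the pair. Left-hand side: C2 carries a methyl group and a triple bond to N1. N1 is drawn with a positive charge and C9 with a negative one. C9 also bears the vinyl carbon C3, which is double-bonded to C8. C8 carries two methyl groups, C5 being one of them, with H5 on C5.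

Right-hand side: no formal charges are drawn. H5-C2 forms and H5-C5 breaks. C2 holds the former H5 and a double bond to N1. C5-C8 rises to a double bond, with C5 as a methylene end. C3-C9 rises to a double bond. C8-C3 drops to a single bond.

The one group that is changed is the ring on C9: a 3,5-difluorophenyl group in the 3,5-difluorophenyl member, a 2-furyl group in the 2-furyl member. On both sides it stands directly on C9, an end of C3-C9, one of the bonds that change. C9 is bonded to neither C2 nor C5: N1 stands between C9 and C2, and C3 and C8 stand between C9 and C5.

The four numbers rest on the structures optimised in the gas phase; a difference of 1.0 kcal/mol or less is too close to call; above that, the lower reaction energy is the more negative or less positive one; the reaction energies compared are electronic ones, from the single level B3LYP-D3(BJ)/def2-SVP; a reaction energy is, for both members, the difference between the reactant and the product, each at its lowest located minimum, left-hand side subtracted from right-hand side.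

The 3,5-difluorophenyl member has a reaction energy of -18.1 kcal/mol in the gas phase, the 2-furyl member one of -20.5 kcal/mol; the difference comes to 2.4 kcal/mol, and the lower value belongs to the 2-furyl member.

The reaction energies in a conductor-like polarizable continuum model of toluene are -17.9 kcal/mol (the 3,5-difluorophenyl member) and -20.6 kcal/mol (the 2-furyl member); the 2-furyl member's reaction energy is the lower of the two, by 2.7 kcal/mol.

The 2-furyl member's reaction energy less the 3,5-difluorophenyl member's equals the energy of an exchange on paper, in which the 2-furyl member's reaction runs forwards and the 3,5-difluorophenyl member's backwards.

The step from the gas phase to the conductor-like model of toluene changes the reaction energy of the 3,5-difluorophenyl member by +0.2 kcal/mol and that of the 2-furyl member by -0.1 kcal/mol; that takes the difference from -2.4 kcal/mol to -2.7 kcal/mol: a change of 0.3 kcal/mol.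

Within the class (123 counted pairs from 113 reactions), a reaction energy shifts by 0.2 kcal/mol in the median, a difference by 0.2 kcal/mol (sizes only); eight in ten differences change by 0.3 kcal/mol at most; a lower member can be named in the gas phase in 88 pairs: in the conductor-like model of toluene the same member is lower in 82, the other in none, and the call is too close in 6; this pair was itself counted for the class.

Given a further pair from this class, the difference in the conductor-like model of toluene can be put equal to the one in the gas phase, a rule that is off by 0.3 kcal/mol or less eight times out of ten; the lower member stays the lower in 82 of 88 pairs that can be ranked; single reaction energies are shifted no more than differences in this class: 0.2 kcal/mol against 0.2 kcal/mol in the median; the 0.3 kcal/mol reflects how the differences scatter, not how accurate the continuum model is.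

Held against that rule, this pair's difference changes by 0.3 kcal/mol, within the rule's 0.3 kcal/mol; and the 2-furyl member keeps the lower reaction energy from the gas phase to the conductor-like model of toluene.

How often such an estimate holds was counted on some computed cases of the class; for further cases it may hold less often.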